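`C=C/[CH:7]=[N+:6](/C)[O-:2].N#CC[C:1]#[CH:8]>>C=C[C@H:7]1[N:6](C)[O:2][C:1](CC#N)=[CH:8]1`

`C/[N+:6]([O-:2])=[CH:7]/C1CC1.N#CC[C:1]#[CH:8]>>C[N:6]1[O:2][C:1](CC#N)=[CH:8][C@@H:7]1C1CC1`

The pair shown is made of two reactions of a single class: from left to right as drawn, a 1,3-dipolar cycloaddition of a nitrone to an alkyne each time.

Both the vinyl member and the cyclopropyl member take the same alkyne, `[CH:8]#[C:1]CC#N`, whose terminal C8 carries hydrogen and whose C1 carries a cyanomethyl group, and a nitrone with a methyl group on N6. Each left-hand side consists of two separate molecules: the nitrone, with C7 double-bonded to N6, a formal positive charge on N6 and a formal negative charge on O2, and the alkyne, with C1 triple-bonded to C8. Each right-hand side is one molecule, built on a five-membered ring of O2, N6, C7, C8 and C1. Two bonds form, C7-C8 and O2-C1. C7-N6 drops to a single bond, and C8-C1 drops to a double bond. The formal charges on N6 and O2 are gone on the right-hand side. The one group that is changed is the substituent on C7: a vinyl group in the vinyl member, and in the cyclopropyl member a cyclopropyl ring, attached through one of its three carbons. On the left-hand side this group sits on the nitrone carbon C7, on the right-hand side on the ring carbon C7. It therefore stands directly on an atom whose bonds change, C7-C8 and C7-N6 both ending there.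

A reaction energy is, for both members, the difference between the separate, relaxed molecules of the two sides, left-hand side subtracted from right-hand side; the reaction energies compared are electronic ones, from the single level B3LYP-D3(BJ)/def2-SVP; in the solvent model no structure is relaxed again: reactants and products stand as optimised in the gas phase; a difference of 1.0 kcal/mol or less is too close to call; above that, the lower reaction energy is the more negative or less positive one.

The vinyl member has a reaction energy of -46.3 kcal/mol in the gas phase, the cyclopropyl member one of -53.2 kcal/mol, so that the cyclopropyl member lies 6.9 kcal/mol lower.

The vinyl member's reaction energy in a conductor-like polarizable continuum model of toluene amounts to -42.9 kcal/mol, the cyclopropyl member's to -49.3 kcal/mol: a difference of 6.4 kcal/mol, and the cyclopropyl member lies lower.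

Subtracting the vinyl member's reaction energy from the cyclopropyl member's gives the energy of a formal exchange: the cyclopropyl member's reaction forwards, the vinyl member's backwards.

Putting the conductor-like model of toluene in place of the gas phase shifts the vinyl member's reaction energy by +3.4 kcal/mol and the cyclopropyl member's by +3.9 kcal/mol; the difference was -6.9 kcal/mol and becomes -6.4 kcal/mol: a change of 0.5 kcal/mol.

In this class, where 301 pairs of 307 reactions are counted, 0.2 kcal/mol is the median size of a difference's change, 2.9 kcal/mol that of a reaction energy's shift; in eight pairs out of ten the change is 0.5 kcal/mol or less; ranking is possible in the gas phase for 193 pairs: in the conductor-like model of toluene the ranking comes out the same in 183, opposite in none, too close to call in 10; this pair was itself counted.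

Given a further pair from this class, the difference in the conductor-like model of toluene can be put equal to the one in the gas phase, a rule that is off by 0.5 kcal/mol or less eight times out of ten; the lower member stays the lower in 183 of 193 pairs that can be ranked; the 0.2 kcal/mol of a difference compares with 2.9 kcal/mol for a reaction energy on its own: at least double; whether the continuum model is right in itself, these counts do not say.

Held against that rule, this pair's difference changes by 0.5 kcal/mol, within the rule's 0.5 kcal/mol; in the gas phase as in the conductor-like model of toluene, the lower reaction energy belongs to the cyclopropyl member.

How often such an estimate holds was counted on some computed cases of the class; for further cases it may hold less often.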